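In `C[n:4]1[n:5][n:9][c:8](CC2CCCC2)[n:2]1>>C[N-:4][N+:2]#[C:8]CC1CCCC1.[N:5]#[N:9]`, two bonds have to break, C8-N9 and N4-N5, and two have to become triple bonds as drawn, C8-N2 and N5-N9. The step drawn here, read from left to right, is a loss of dinitrogen from a 2,5-disubstituted tetrazole to a nitrile imine.

The reactant `C[n:4]1[n:5][n:9][c:8](CC2CCCC2)[n:2]1` is a five-membered ring of four nitrogen atoms and one carbon atom. Going round it, the atoms run N4, N5, N9, C8, N2 and back to N4. A methyl group sits on N4. C8, the sole ring carbon, bears a methylene group, and that methylene group carries a cyclopentane ring. N2, N5 and N9 bear no substituent.

N5 and N9 are neighbours in the ring, and this pair of atoms leaves as the dinitrogen `[N:5]#[N:9]`. C8-N9 is the bond that ties the pair to the ring carbon, and N4-N5 is the bond that ties it to the nitrogen bearing the methyl group. Both of these bonds break in the same step. The list of changes holds no new bond between atoms that are apart in the reactant.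

What stays behind is the chain of C8, N2 and N4 with its two groups, the nitrile imine `C[N-:4][N+:2]#[C:8]CC1CCCC1`. In this product, C8-N2 is drawn as a triple bond, with the methylene group on C8 at one end of the chain and the methyl group on N4 at the other. N2, in the middle of the chain, carries a formal positive charge and N4 a formal negative charge, whereas the reactant is drawn with no formal charges. N5-N9 is drawn as the triple bond of the dinitrogen.

Each ring atom thus has a part in the changing bonds. The methyl carbon and the methylene carbon stand directly next to the reacting atoms, and the bonds that join them to N4 and C8 are the same on both sides of the reaction. The cyclopentane ring is separated from C8 by the methylene carbon, and it is drawn unchanged in the product. Neither substituent goes with the dinitrogen: both stay on the nitrile imine.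

Counted from the minimum at the reactant end of the path, the energies are electronic, at B3LYP-D3(BJ)/def2-SVP in the gas phase; how far a bond has come is measured by the share made of its change in Wiberg bond order from end to end of the path. The barrier comes to 43.3 kcal/mol, the reaction energy to +23.9 kcal/mol. The saddle point has C8-N9 at 1.81 Å (bond order 0.52) and N4-N5 at 2.14 Å (bond order 0.34). There the two breaking bonds have come 68% of their way on the mean; in its class, 74 steps computed alike, the median is 68% and eight of ten lie between 67% and 71%: this step lies at that median. Halved at the median of their reaction energies, +20.4 kcal/mol, these steps show a median of 68% at the saddle points of the less uphill half and of 69% in the other half: in this class the two halves do not part clearly; this step is of the more uphill half. Over 87 classes computed alike the classes' saddle points lie at a median of 27% in the most downhill third of the classes, by their median reaction energies (-107.9 kcal/mol to -31.5 kcal/mol), of 39% in the middle third and of 51% in the third at the uphill end (-9.5 kcal/mol to +39.7 kcal/mol); this step's class, at +20.4 kcal/mol, stands in the last third; for related steps textbooks know this direction, the more downhill the earlier the saddle point, as the Hammond postulate.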